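What sits at the reacting atoms? In `ClC=[C:1]=[O:7]`, C1 is the middle carbon of the ketene, double-bonded to O7 on one side and on the other to a carbon bearing chlorine and hydrogen. In `CO[CH:4]=[C:3]=O`, C4 bears a methoxy group and a hydrogen and is double-bonded to C3, the middle carbon of this ketene, which carries its own oxygen. The right-hand side is one molecule, `CO[C@@H:4]1/[C:1](=C\Cl)[O:7][C:3]1=O`.

As drawn, from left to right, this step is a [2+2] cycloaddition of two ketenes to a 4-alkylidene beta-lactone (the diketene type).

Which bonds are new? C4-C1 forms, and C3-O7 forms. The product has a four-membered ring.

Which bonds are gone? The double bond C4-C3 drops to a single bond, and the double bond C1-O7 drops to a single bond.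

What stands on the ring in the product? C1 carries the chlorine-bearing carbon through a double bond outside the ring, C4 is a stereocentre with the methoxy group, and C3 is the carbonyl carbon of the lactone.

The comparison is of electronic energies in the gas phase; the two levels differ in how the energy is computed, not in the structures: the geometries are those of B3LYP-D3(BJ)/def2-SVP; by reaction energy is meant the difference between the separate, relaxed molecules of the two sides.

From M06-2X/def2-TZVP to ωB97M-V/def2-TZVP this step's reaction energy goes from -41.9 kcal/mol to -43.0 kcal/mol, a shift of -1.1 kcal/mol.

In this class, with 134 steps counted, the same change of level shifts the reaction energy by -1.9 kcal/mol in the median, by -2.5 kcal/mol to -1.3 kcal/mol in eight of ten; this step, not one of those counted, lies over that span.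

For a further step of this class, its reaction energy at M06-2X/def2-TZVP less 1.9 kcal/mol stands for the one at ωB97M-V/def2-TZVP, with a margin of 0.6 kcal/mol (how far that span reaches from its median); that margin is on the change of level alone.

For this step the rule yields -41.9 kcal/mol less 1.9 kcal/mol, that is -43.8 kcal/mol; at ωB97M-V/def2-TZVP the calculation gives -43.0 kcal/mol, a gap of 0.8 kcal/mol, outside the margin.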